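Begin at the reactant end of the path, before any bond has started to change. What lies there? Two molecules, and the reaction as drawn reads `C1CCC([NH2+:4][BH3-:9])C1.C[CH:1]=[O:8]>>C1CCC([NH:4][BH2:9])C1.C[CH2:1][OH:8]`. The step drawn here, read from left to right, is a transfer of two hydrogens from an amine borane to a carbonyl group.

Take the left side atom by atom. The amine borane `[BH3-:9][NH2+:4]C1CCCC1` is held together by one bond between nitrogen N4 and boron B9. As drawn, N4 carries a formal positive charge and B9 a formal negative charge. What else sits on these two atoms? N4 bears H4, a second hydrogen that has no label, and a cyclopentyl group. B9 bears H9 and two further hydrogens. The cyclopentyl group is a ring of five carbons with no double bond in it, joined to nitrogen through one of those carbons.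

Now the partner. The aldehyde `C[CH:1]=[O:8]` is acetaldehyde, with its carbon C1 doubly bonded to oxygen O8. C1 also bears a methyl group and one hydrogen, and O8 bears nothing else.

What has to happen between these two molecules? Follow the two named hydrogens. H9 starts on boron and ends on the carbonyl carbon: H9-C1 forms and B9-H9 breaks. H4 starts on nitrogen and ends on oxygen: H4-O8 forms and H4-N4 breaks. That makes two bonds that form and two that break, all in the same step. C1-O8 drops to a single bond. And B9-N4? It is drawn as a single bond on both sides of the arrow.

What stands on the right side, then? The alcohol `C[CH2:1][OH:8]` is ethanol: C1 now bears the methyl group, its original hydrogen, the former H9 and O8, and O8 bears the former H4. The other product is `[BH2:9][NH:4]C1CCCC1`, in which N4 keeps the cyclopentyl group and its unnamed hydrogen, and B9 keeps its two further hydrogens. Neither product carries a formal charge as drawn.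

How far a bond has come means the share that it has made of its change in Wiberg bond order between the path's two ends; energies are electronic, at B3LYP-D3(BJ)/def2-SVP, in the gas phase, counted from the complex of the two partners. 11.8 kcal/mol up to the saddle point, -14.7 kcal/mol from end to end of the path. At the saddle point H4-O8 measures 1.35 Å (bond order 0.30), H9-C1 measures 1.38 Å (bond order 0.43), H4-N4 measures 1.15 Å (bond order 0.58) and B9-H9 measures 1.38 Å (bond order 0.51). At the saddle point the four forming and breaking bonds have come 38% of their way on the mean; its class, 166 steps computed alike, has a median of 38%, with eight of ten from 34% to 40%: this step lies inside that span. These steps split at their median reaction energy, -16.4 kcal/mol: the more downhill half has its saddle points at a median of 36%, the other half at 39%: in this class the bonds have come less far at the saddle points of the more downhill steps; this step is of the less downhill half. Beside two other classes computed alike, from the most downhill on, each with its median reaction energy and the median of how far the bonds have come at its saddle points: 127 steps of the kind a 1,3-dipolar cycloaddition of an azomethine ylide to an alkyne: -67.6 kcal/mol, 21%; this step's own class, 166 steps: -16.4 kcal/mol, 38%; 143 steps of the kind a 1,3-shift of a silyl group from carbon to oxygen: -8.2 kcal/mol, 54%. In this step's class the bonds have come within 4 points of the class's median in eight of ten or more of the steps: so much to allow for on a next step of the class; less far the more downhill that next step is.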